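The groups next to the metal are read from the step: `[CoH:4]<-1(<-[C-]#[O+])(<-[CH:5](=[CH2:6]1)c1c(C)n(C)/c(s1)=N/S(=O)(=O)c1cccc([N+]([O-])=O)c1)(<-[C-:3]#[O+])<-[P:2](c1ccccc1)(c1ccccc1)c1ccccc1>>[Co:4]([C@@H:5]([CH3:6])c1s/c(=N\S(c2cccc([N+]([O-])=O)c2)(=O)=O)n(C)c1C)(<-[P:2](c1ccccc1)(c1ccccc1)c1ccccc1)(<-[C-]#[O+])<-[C-:3]#[O+]`. An arrow in the drawing shows a ligand atom that lends electrons to the metal, and neighbouring carbons with arrows are held side-on as one unit. At the start Co4 bears triphenylphosphine and two carbon monoxide ligands. Co4 also holds H4 and the alkene C5-C6, and C5 bears a five-membered ring of sulfur, nitrogen and carbon with two methyl groups and a nitrophenylsulfonyl imine. The step is an insertion of an alkene into a cobalt-hydrogen bond that gives the branched alkyl. C6-H4 forms while Co4-H4 and Co4-C6 turn into an agostic contact. Behind the energies and coordinates stands OrbMol v2, which is a neural network potential; OrbMol v2 imitates ωB97M-V/def2-TZVPD, and a small network trained at this level on like steps corrected geometries and energies alike. All three points were treated with paired spins, as a singlet. This is one step of the cycle, from a complex treated as formed. One arrangement of the ligands was computed. No other reactive group of the molecule was tried.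

The forecaster saw the drawing, the kind of step, the method and a note on the starting form, but no number. The forecaster reasoned that the metal began with a full electron count and ended as an alkyl two electrons short, eased only by a weak agostic contact from the new methyl group. It judged the intrinsic cost of the insertion small, because the hydride on cobalt is mobile and its bonding orbital is not strongly directional. It then raised its estimate of the barrier, reasoning that the alkene had to turn into the plane of the metal-hydrogen bond, giving up some back-donation and pushing the bulky ring on C5 toward the phosphine or a carbonyl, while H4 might have to leave the crowded side of P2. It expected the electron-rich ring to stabilise partial charge at C5 a little, but weighed against this the lost vinyl conjugation and a secondary carbon on a crowded metal. Finding the exchange of bonds roughly balanced and the lost coordination only partly recovered, it expected a slightly uphill, almost thermoneutral step. It pictured the saddle point as early to central, a four-centred hydride shift with Co4-H4 only modestly stretched and C6-H4 still long.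

Gas-phase electronic energy is meant, measured from the starting minimum. The calculation found a saddle point 8.1 kcal/mol above the start. The barrier is that of one initial conformer. The forecast of 12.0 kcal/mol for the barrier lay 3.9 kcal/mol too high. The end lies 1.2 kcal/mol above the start. The forecast of 2.0 kcal/mol for the end minus the start turned out 0.8 kcal/mol too high. Zero-point energy is left out of the electronic energies, and a hydrogen moves in this step. C6-H4 is 1.62 Å at the top of the barrier and 1.17 Å in the final form. The forecast of 1.70 Å for C6-H4 in the transition state ended up 0.08 Å too long. Co4-H4 moves from 1.46 Å through 1.50 Å at the top of the barrier to 1.72 Å. On Co4-H4 in the transition state the forecaster named 1.55 Å, which is 0.05 Å too long. Co4-C6 passes from 2.03 Å through 2.09 Å at the top of the barrier to 2.18 Å. The drawing omits it, but at the end H4 and C6 are still held by Co4, an agostic contact. At the start the alkene lies across the line from Co4 to H4, and at the saddle point it is still partly turned. At the top of the barrier the angle C5-Co4-H4 comes to 87°. At the start P2 stands beside H4 on Co4, and at the end it still stands beside H4. In the starting form Co4-P2 is 2.20 Å, at the top of the barrier 2.26 Å, in the final form 2.28 Å. Co4-C3 runs from 1.81 Å in the starting form to 1.76 Å at the top of the barrier and to 1.74 Å in the final form. At the top of the barrier Co4-C5 is 2.06 Å, in the final form 1.97 Å. In the starting form C5-C6 is 1.41 Å, at the top of the barrier 1.41 Å, in the final form 1.50 Å. The drawing fixed which carbon ends on cobalt, and the calculation did not choose it.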